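Student: When `C#[N+][CH2-]` adds to `C=CC(=O)C1CC1`, how do the two new bonds come about along the path, and how high is the climb?

Tutor: Let us begin with what the drawings tell us. With labels, the smaller partner is `[CH:2]#[N+:9][CH2-:5]`. It is a chain of three heavy atoms: the terminal carbon C2, which carries one hydrogen, then the nitrogen N9 with a formal positive charge, then the methylene carbon C5 with a formal negative charge. The other partner is `O=C(C1CC1)[CH:4]=[CH2:1]`. Its alkene has an unsubstituted methylene end, C1, and an inner carbon, C4, which bears the carbonyl group; on the other side of that carbonyl sits a cyclopropyl ring. The product is `O=C(C1CC1)[C@@H:4]1[CH2:5][N:9]=[CH:2][CH2:1]1`, a five-membered ring that holds one nitrogen and one double bond, with the cyclopropyl ketone hanging from a ring carbon.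

Comparing the two sides gives the list of changes. C2-C1 forms, joining the outer carbon of the chain to the free end of the alkene. C5-C4 forms, joining the methylene carbon to the carbon next to the carbonyl. C1-C4 drops to a single bond, and C2-N9 drops from a triple to a double bond. In the optimised saddle point the enone part has the s-cis shape.

That leaves several things open. Do the two new bonds change together or one after the other? Where on the path does the transition state lie? How high is the barrier?

Two conventions are needed for the walk: the level is B3LYP-D3(BJ)/def2-SVP in the gas phase and the energies are given in electronic energy, unless something else is named; a barrier is counted from the complex of the two partners; and the bond orders are of Wiberg's kind, in the IAO basis.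

Start at the reactant end and look at the two carbon-carbon gaps that are to close. In the calculation, 1% into the stretch of the path in which the bonds change, the electronic energy at B3LYP-D3(BJ)/def2-SVP in the gas phase stands at 0.8 kcal/mol above the complex of the two partners; C2-C1 is 2.60 Å long (bond order 0.13), C5-C4 is 2.93 Å long (0.06).

The next thing to find is the top of the profile. On the computed path, the transition state lies at 20% of the stretch of the path in which the bonds change. The height there comes out as a 1.9 kcal/mol barrier in electronic energy above the complex of the two partners at B3LYP-D3(BJ)/def2-SVP in the gas phase. A single-point energy on the same geometries yields a 3.2 kcal/mol barrier in electronic energy above the complex of the two partners at ωB97M-V/def2-TZVP//B3LYP-D3(BJ)/def2-SVP in the gas phase.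

Now move beyond the top, toward the middle of the stretch, and look at the same two contacts again, this time with an eye on each bond order and on where the energy stands relative to the complex. There, 49% into the stretch of the path in which the bonds change, the electronic energy at B3LYP-D3(BJ)/def2-SVP in the gas phase stands at 9.6 kcal/mol below the complex of the two partners; C2-C1 is 1.87 Å long (bond order 0.72), C5-C4 is 2.53 Å long (0.40).

What remains is your question about the sequence of the two bonds. For the outer contact, C2-C1 is half changed at 38% of the stretch of the path in which the bonds change, and for the contact beside the carbonyl, C5-C4 is half changed at 58% of that stretch. As for the sequence, along the path C2-C1 changes before C5-C4.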